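`O=C(c1ccc([C:1]#[N+:8][S-:3])cc1)C(F)(F)F.Cl[C:5]#[CH:2]>>O=C(c1ccc(-[c:1]2[n:8][s:3][cH:2][c:5]2Cl)cc1)C(F)(F)F`

`O=C(c1ccc([C:1]#[N+:8][S-:3])cc1)C(F)(F)F.Br[C:5]#[CH:2]>>O=C(c1ccc(-[c:1]2[n:8][s:3][cH:2][c:5]2Br)cc1)C(F)(F)F`

One class holds both reactions shown: taken from left to right as drawn, either one is a 1,3-dipolar cycloaddition of a nitrile sulfide to an alkyne.

In both reactions the left-hand side holds one and the same nitrile sulfide, `O=C(c1ccc([C:1]#[N+:8][S-:3])cc1)C(F)(F)F`, in which C1 is triply bonded to N8 and N8 singly bonded to S3, with a formal positive charge on N8 and a formal negative charge on S3. C1 is attached to a benzene ring that bears a trifluoroacetyl group in the para position. The partner on that side is the alkyne `Cl[C:5]#[CH:2]` in the chloro member and the alkyne `Br[C:5]#[CH:2]` in the bromo member; C5 and C2 are joined by a triple bond, and C2 carries a hydrogen.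

The right-hand side of each reaction is a single neutral molecule, `O=C(c1ccc(-[c:1]2[n:8][s:3][cH:2][c:5]2Cl)cc1)C(F)(F)F` in the chloro member and `O=C(c1ccc(-[c:1]2[n:8][s:3][cH:2][c:5]2Br)cc1)C(F)(F)F` in the bromo member, with a five-membered ring of C1, N8, S3, C2 and C5. Two bonds are present there that the left-hand side lacks: C1-C5 forms and S3-C2 forms, and these close the ring. C1-N8 and C5-C2, drawn as triple bonds on the left-hand side, are ring bonds on the right-hand side. No pair of atoms bonded on the left-hand side is separated on the right-hand side.

The one group changed from member to member is the halogen atom: chlorine in the chloro member, bromine in the bromo member. On each side it sits on C5, an atom whose bonds change: an alkyne carbon on the left-hand side, the ring carbon between C1 and C2 on the right-hand side.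

The same structures, those optimised at B3LYP-D3(BJ)/def2-SVP, are used at both levels; lower means further towards the negative; at 1.0 kcal/mol or less apart, two reaction energies are too close to call; one definition serves both members: right-hand side less left-hand side, taken between the separate, relaxed molecules of the two sides; only the level changes; the reaction energies stay electronic and in the gas phase.

The chloro member's reaction energy at B3LYP/def2-SVP amounts to -76.7 kcal/mol, the bromo member's to -75.5 kcal/mol, so that the chloro member lies 1.2 kcal/mol lower.

The reaction energies at B3LYP-D3(BJ)/def2-SVP are -84.7 kcal/mol (the chloro member) and -84.0 kcal/mol (the bromo member); the two differ by 0.7 kcal/mol: too close to call.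

The bromo member's reaction energy less the chloro member's equals the energy of an exchange on paper, in which the bromo member's reaction runs forwards and the chloro member's backwards.

Putting B3LYP-D3(BJ)/def2-SVP in place of B3LYP/def2-SVP shifts the chloro member's reaction energy by -8.0 kcal/mol and the bromo member's by -8.5 kcal/mol; with its sign, the difference is +1.2 kcal/mol before and +0.7 kcal/mol after the change, 0.5 kcal/mol apart.

For this class the count runs over 363 pairs, which draw on 281 reactions: this change of level shifts a reaction energy by 8.2 kcal/mol and the difference within a pair by 0.3 kcal/mol, median sizes; in eight pairs out of ten the difference changes by at most 0.9 kcal/mol; of 216 pairs with a lower member at B3LYP/def2-SVP, that member is still the lower at B3LYP-D3(BJ)/def2-SVP in 176, the other one in none, and the call is too close in 40; this pair is part of that count.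

Given a further pair from this class, the difference at B3LYP/def2-SVP serves as the estimate at B3LYP-D3(BJ)/def2-SVP, to within 0.9 kcal/mol eight times out of ten; in 176 of the 216 ranked pairs the lower member stays the same; for a single reaction energy the median shift is 8.2 kcal/mol, two times the difference's 0.3 kcal/mol or more; the 0.9 kcal/mol reflects how the differences scatter, not how accurate either level is.

Carried over unchanged, this pair's difference would be off by 0.5 kcal/mol, within the 0.9 kcal/mol allowed; the ranking that can be given at B3LYP/def2-SVP, with the chloro member lower, is too close to call at B3LYP-D3(BJ)/def2-SVP.

How often such an estimate holds was counted on some computed cases of the class; for further cases it may hold less often.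

The reaction energies are better taken from ωB97M-V/def2-TZVP, which on the same geometries gives -92.5 kcal/mol for the chloro member and -92.1 kcal/mol for the bromo member.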